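Both paths begin with the same two molecules, the azide `CS(=O)(=O)N=[N+]=[N-]` and the alkene `C=C(COC)C(=O)OC`. With its atoms labelled, the azide reads `CS(=O)(=O)[N:6]=[N+:1]=[N-:8]`. N6 and N8 are joined through N1, and the two ends of this chain are different: N6 carries the sulfonyl group, while N8 is the terminal nitrogen and carries no substituent. With its atoms labelled, the alkene reads `COC[C:9](C(=O)OC)=[CH2:3]`. C9 and C3 are joined by the double bond, and again the two ends are different: C9 carries the ester group and the methoxymethyl group, while C3 is the methylene end.

Each end of the azide meets one end of the alkene, so a ring of five atoms closes from N6, N1, N8, C9 and C3. In both paths, N6-N1 drops to a single bond and C9-C3 drops to a single bond. All of this is common ground.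

What differs is the pairing of the ends. On the substituted carbon at substituted nitrogen path, `CS(=O)(=O)[N:6]=[N+:1]=[N-:8].COC[C:9](C(=O)OC)=[CH2:3]>>COC[C@:9]1(C(=O)OC)[N:6](S(C)(=O)=O)[N:1]=[N:8][CH2:3]1`, N6-C9 forms and N8-C3 forms, and the product is `COC[C@@]1(C(=O)OC)CN=NN1S(C)(=O)=O`. On the substituted carbon at terminal nitrogen path, `CS(=O)(=O)[N:6]=[N+:1]=[N-:8].COC[C:9](C(=O)OC)=[CH2:3]>>COC[C@:9]1(C(=O)OC)[N:8]=[N:1][N:6](S(C)(=O)=O)[CH2:3]1`, N6-C3 forms and N8-C9 forms, and the product is `COC[C@@:9]1(C(=O)OC)[CH2:3][N:6](S(C)(=O)=O)[N:1]=[N:8]1`. The two rings hold the same atoms, and they differ in which ring carbon stands next to N6. What do the new bonds look like at each transition state? How high is each barrier? And how do the two products compare?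

Take the pairing of N6 with C9 and N8 with C3. How long are its two new bonds at the saddle point? In the optimised structure, N8-C3 at the transition state of the substituted carbon at substituted nitrogen path, 2.03 Å, is shorter than N6-C9, 2.21 Å. Lengths alone leave the change in bonding open, and a scale for it is needed: bond orders are Wiberg bond orders in the IAO basis, at B3LYP-D3(BJ)/def2-SVP. On that scale, N6-C9 has made 28% of its change in bond order at the transition state of the substituted carbon at substituted nitrogen path, and N8-C3 has made 43% of its change in bond order.

Now the second pairing, N6 with C3 and N8 with C9. Its saddle point is asked the same two things. For the lengths, N6-C3 at the transition state of the substituted carbon at terminal nitrogen path, 2.04 Å, is shorter than N8-C9, 2.28 Å. For the bond orders, N6-C3 has made 40% of its change in bond order at the transition state of the substituted carbon at terminal nitrogen path, and N8-C9 has made 30% of its change in bond order.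

Where do these two saddle points stand on their paths? In each of them the reacting atoms form a ring of five atoms, and in each the ester carbonyl group is s-cis to the reacting C9-C3 double bond. As for their position, the transition state is early in both paths.

How high is each barrier? Both paths set out from the same two molecules, so their energies can stand side by side. Unless something else is named, an energy here is an electronic energy at ωB97M-V/def2-TZVP on geometries from B3LYP-D3(BJ)/def2-SVP in the gas phase, and a barrier is counted from the separated molecules. In the calculation, the barrier in electronic energy above the separated molecules at ωB97M-V/def2-TZVP//B3LYP-D3(BJ)/def2-SVP in the gas phase on the substituted carbon at substituted nitrogen path, 16.7 kcal/mol, and that on the substituted carbon at terminal nitrogen path, 17.1 kcal/mol, are about the same.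

How wide is the gap between the two? Here, the barrier in electronic energy above the separated molecules at ωB97M-V/def2-TZVP//B3LYP-D3(BJ)/def2-SVP in the gas phase of the substituted carbon at terminal nitrogen path and that of the substituted carbon at substituted nitrogen path lie 0.4 kcal/mol apart, which counts as about the same. Can one path be named on these barriers? The substituted carbon at substituted nitrogen path and the substituted carbon at terminal nitrogen path lie too close to name a winner.

What of the two rings at the end of the paths? Each path closes on its own product, and the two can be set side by side. Computed for the two products, the reaction energy in electronic energy between the separate, relaxed molecules of the two sides at ωB97M-V/def2-TZVP//B3LYP-D3(BJ)/def2-SVP in the gas phase on the substituted carbon at substituted nitrogen path, -30.1 kcal/mol, is lower than that on the substituted carbon at terminal nitrogen path, -28.4 kcal/mol.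

One question remains, on the energies of the calculation that produced the geometries. How do the two barriers read there? The barrier in electronic energy above the separated molecules at B3LYP-D3(BJ)/def2-SVP in the gas phase on the substituted carbon at terminal nitrogen path, 9.6 kcal/mol, is higher than that on the substituted carbon at substituted nitrogen path, 7.1 kcal/mol.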